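`C[CH2:7][OH:3].FC(F)(F)c1ccc(C[CH:1]=[O:8])cc1`

Let me start with what sits on the reacting atoms. C7 carries a methyl group, the hydroxyl oxygen O3 and a hydrogen, H7. O3 holds H3. C1 is an aldehyde carbon, double-bonded to O8. It also bears a methylene group, and that methylene leads to a benzene ring. The ring has a trifluoromethyl group para to that chain.

Here is the step as drawn: `C[CH2:7][OH:3].FC(F)(F)c1ccc(C[CH:1]=[O:8])cc1>>C[CH:7]=[O:3].FC(F)(F)c1ccc(C[CH2:1][OH:8])cc1`.

As drawn, from left to right, this step is an uncatalysed transfer of two hydrogens from an alcohol to a carbonyl group.

I read the changes off the two sides. H7-C7 and O3-H3 break. H7-C1 and H3-O8 form. C7-O3 rises to a double bond, and C1-O8 drops to a single bond.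

What should this cost? The forecaster judged the exchange nearly symmetric, with an aldehyde and a primary alcohol on each side. It reasoned that the aryl group would reach C1 and O8 only weakly through the methylene. It expected a reaction energy slightly below zero because the electron-poor benzyl group should destabilise the neighbouring carbonyl a little.

The barrier was another matter to the forecaster. It reasoned that moving H7 between carbons while H3 moved between oxygens would demand strong distortion. It expected a high transition state with no Lewis acid to polarise O8. It thought the remote trifluoromethyl group would help only marginally.

Now I need an energy. Unless something else is named, an energy here is an electronic energy at ωB97M-V/def2-TZVP on geometries from B3LYP-D3(BJ)/def2-SVP in the gas phase and a barrier is counted from the separated molecules.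

The calculation gives this step a 26.4 kcal/mol barrier at ωB97M-V/def2-TZVP//B3LYP-D3(BJ)/def2-SVP in the gas phase, in electronic energy, above the separated molecules.

On the size of that climb, the blind forecast of 41.0 kcal/mol for the barrier in electronic energy above the separated molecules at ωB97M-V/def2-TZVP//B3LYP-D3(BJ)/def2-SVP in the gas phase proved 14.6 kcal/mol too high.

Next I keep the geometries and change the method. The barrier in electronic energy above the separated molecules in the gas phase, always with the saddle point and the minima on both sides as optimised at B3LYP-D3(BJ)/def2-SVP, comes to 17.2 kcal/mol at B3LYP-D3(BJ)/def2-SVP, 25.3 kcal/mol at M06-2X/6-311+G(d,p), 23.8 kcal/mol at M06-2X/6-31G(d), 20.9 kcal/mol at ωB97X-D/def2-SVP and 26.4 kcal/mol at ωB97M-V/def2-TZVP.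

I take the shifts one at a time. To begin, with B3LYP-D3(BJ)/def2-SVP as the reference, M06-2X/6-311+G(d,p)//B3LYP-D3(BJ)/def2-SVP gives a barrier, counted from the separated molecules, that is 8.1 kcal/mol higher, in electronic energy in the gas phase.

Next comes the neighbouring case: with B3LYP-D3(BJ)/def2-SVP as the reference, M06-2X/6-31G(d)//B3LYP-D3(BJ)/def2-SVP gives a barrier, counted from the separated molecules, that is 6.6 kcal/mol higher, in electronic energy in the gas phase.

The third case completes the set: with B3LYP-D3(BJ)/def2-SVP as the reference, ωB97X-D/def2-SVP//B3LYP-D3(BJ)/def2-SVP gives a barrier, counted from the separated molecules, that is 3.7 kcal/mol higher, in electronic energy in the gas phase.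

The medium comes last, in four cases, on the same saddle point. In the first, at B3LYP-D3(BJ)/def2-SVP, in electronic energy, a conductor-like polarizable continuum model of acetonitrile in place of the gas phase raises the barrier, counted from the separated molecules, by 2.9 kcal/mol.

In the second, at B3LYP-D3(BJ)/def2-SVP, in electronic energy, the SMD (solvation model based on density) continuum model of acetonitrile in place of the gas phase raises the barrier, counted from the separated molecules, by 2.2 kcal/mol.

In the third, at B3LYP-D3(BJ)/def2-SVP, in electronic energy, a conductor-like polarizable continuum model of toluene in place of the gas phase raises the barrier, counted from the separated molecules, by 1.7 kcal/mol.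

In the fourth, at B3LYP-D3(BJ)/def2-SVP, in electronic energy, the SMD (solvation model based on density) continuum model of toluene in place of the gas phase raises the barrier, counted from the separated molecules, by 1.3 kcal/mol.

Where does the step lead? The path ends with a -4.1 kcal/mol reaction energy at ωB97M-V/def2-TZVP//B3LYP-D3(BJ)/def2-SVP in the gas phase, in electronic energy, between the minima at the two ends of the path.

I also note a -4.6 kcal/mol reaction energy at B3LYP-D3(BJ)/def2-SVP in the gas phase, in electronic energy, between the minima at the two ends of the path.

The calculation adds a -3.0 kcal/mol reaction energy at ωB97M-V/def2-TZVP//B3LYP-D3(BJ)/def2-SVP in the gas phase, in electronic energy, between the separate, relaxed molecules of the two sides.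

The blind forecast of -1.0 kcal/mol for the reaction energy in electronic energy between the separate, relaxed molecules of the two sides at ωB97M-V/def2-TZVP//B3LYP-D3(BJ)/def2-SVP in the gas phase proved 2.0 kcal/mol too high, which counts as a hit.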